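The forecaster could see two drawn reactants, `C[C:1](O)=[O:2]` and `C/[CH:8]=[C:3](/C)N`, the drawn product `C[C:1]1(O)[O:2][CH:8](C)[C:3]1(C)N`, and the list of bonds that change. It could see no geometry and no energy. Read off the drawings, C1-C3 forms and O2-C8 forms, so the product holds a ring of four atoms made of C1, O2, C8 and C3. C1 carries a methyl group and a hydroxyl group. C3 carries a methyl group and the amino group, and C8 carries a methyl group and a hydrogen.

The forecaster reasoned that joining two double bonds into so small a ring should be costly, with poor overlap between the four reacting atoms. It thought that the acid would give up the stabilisation of its carbonyl group. The forecaster argued that the amino group would push electron density onto C8, and that C3 would be the poorer carbon of the pair. It reasoned that C1 would be poor in electrons and O2 rich in them. To the forecaster the two new bonds would therefore pair like with like, so that no transfer of charge would ease the climb. The forecaster concluded that the barrier should be high.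

On the geometry, the forecaster expected the two new contacts to be of comparable length, with the one between the two carbons the shorter. It pictured the ring as partly closed and the two double bonds as partly stretched. The forecaster judged that the transition state should therefore be central.

The RGD1 data set reports no path followed from this saddle point at a DFT level; it assigned the saddle point to this reaction with a trained classifier. The saddle point and the energies are the set's: electronic energies at B3LYP-D3/TZVP in the gas phase, each side as the set optimised it, each molecule on its own. Ours, at B3LYP-D3(BJ)/def2-SVP on the set's geometries, are the bond orders (Wiberg, IAO basis) and the IAO charges.

The four reacting atoms form a ring of four atoms at the saddle point. Between the two carbons the optimised structure has a C1-C3 distance of 1.95 Å at the transition state. On that contact, the forecast of 2.05 Å for C1-C3 is 0.10 Å longer than the calculated value and counts as a hit. The other closing contact shows an O2-C8 distance of 2.07 Å. The forecast of 2.15 Å for O2-C8 is 0.08 Å longer than the calculated value and counts as a hit.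

Bond orders tell how much of each bond is there: the bond order of C1-C3 at the transition state, 0.45, is larger than that of O2-C8, 0.30. The two old double bonds appear as C3-C8 with a bond order of 1.21 at the transition state and C1-O2 with a bond order of 1.21. Counted as shares of the change, C1-C3 stands at 49% of its change in bond order, and O2-C8 stands at 32% of its change in bond order. On average the two forming bonds stand at 41% of their change in bond order. As to where the saddle point sits between the two sides: the blind forecast that the transition state would be central holds: the transition state is central.

Now the energies. The calculation finds a reaction energy that comes to 9.5 kcal/mol. For the way back there is a 51.3 kcal/mol reverse barrier above the product. In the forward direction the computed result is a barrier above the separate reactants that comes to 60.8 kcal/mol. For this climb, the blind forecast of 42.0 kcal/mol for the barrier lies 18.8 kcal/mol under the calculated value.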